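`CC/[CH:8]=[CH:6]/[CH2:2][B:3](CC)CC`

Boron B3 carries two ethyl groups and the methylene carbon C2. C2 is joined to C6, C6 is double bonded to C8, and C8 carries one further ethyl group. The reaction is drawn as `CC/[CH:8]=[CH:6]/[CH2:2][B:3](CC)CC>>CC[C@H:8]([CH:6]=[CH2:2])[B:3](CC)CC`.

As drawn, from left to right, this step is a 1,3-borotropic shift of an allylboron compound.

Four bonds are involved. B3-C8 forms and B3-C2 breaks; C2-C6 rises to a double bond and C6-C8 drops to a single bond.

What should the climb cost? The forecaster pictured boron bridging C2 and C8 in a cyclic transition state, with its empty p orbital engaging the alkene. It reasoned that the cost would lie in the tight cycle and in the partial loss of one boron-carbon bond. The forecaster argued that a secondary C8 would put the barrier above that of the unsubstituted parent.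

What should the step cost overall? The forecaster reasoned that moving the double bond from an internal to a terminal position would cost energy. It expected boron on a secondary carbon to add a further cost. The forecaster concluded that the step would run uphill.

How high is the barrier, then? In what follows, barriers are counted from the reactant at its lowest located minimum; unless something else is named they are given in electronic energy, in the gas phase, at ωB97M-V/def2-TZVP//B3LYP-D3(BJ)/def2-SVP. The calculation finds a barrier of 11.4 kcal/mol in electronic energy above the reactant at its lowest located minimum at ωB97M-V/def2-TZVP//B3LYP-D3(BJ)/def2-SVP in the gas phase. The blind forecast of 16.0 kcal/mol for the barrier in electronic energy above the reactant at its lowest located minimum at ωB97M-V/def2-TZVP//B3LYP-D3(BJ)/def2-SVP in the gas phase came out 4.6 kcal/mol too high.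

What happens to that number as the kind of energy changes? Zero-point energy brings a barrier of 13.0 kcal/mol in electronic energy with zero-point energy above the reactant at its lowest located minimum at ωB97M-V/def2-TZVP//B3LYP-D3(BJ)/def2-SVP in the gas phase. Going from electronic energy to electronic energy with zero-point energy at B3LYP-D3(BJ)/def2-SVP in the gas phase raises the barrier, counted from the reactant at its lowest located minimum, by 1.6 kcal/mol.

The enthalpy of activation is the heat content of the saddle point minus that of the reactant, with zero-point and thermal energy included. This kind of energy brings a barrier of 11.9 kcal/mol in enthalpy above the reactant at its lowest located minimum at ωB97M-V/def2-TZVP//B3LYP-D3(BJ)/def2-SVP in the gas phase. Going from electronic energy to enthalpy at B3LYP-D3(BJ)/def2-SVP in the gas phase moves the barrier, counted from the reactant at its lowest located minimum, by 0.5 kcal/mol, which counts as about the same.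

Free energy comes next, and the climb appears as a barrier of 16.0 kcal/mol in free energy (harmonic, 1 atm) above the reactant at its lowest located minimum at ωB97M-V/def2-TZVP//B3LYP-D3(BJ)/def2-SVP in the gas phase. Going from electronic energy to free energy (harmonic, 1 atm) at B3LYP-D3(BJ)/def2-SVP in the gas phase raises the barrier, counted from the reactant at its lowest located minimum, by 4.6 kcal/mol. Treating the low modes after Grimme gives a barrier of 14.6 kcal/mol in free energy (low modes after Grimme, 1 atm) above the reactant at its lowest located minimum at ωB97M-V/def2-TZVP//B3LYP-D3(BJ)/def2-SVP in the gas phase. Going from electronic energy to free energy (low modes after Grimme, 1 atm) at B3LYP-D3(BJ)/def2-SVP in the gas phase raises the barrier, counted from the reactant at its lowest located minimum, by 3.2 kcal/mol. Changing the standard state gives a barrier of 16.0 kcal/mol in free energy (harmonic, 1 M) above the reactant at its lowest located minimum at ωB97M-V/def2-TZVP//B3LYP-D3(BJ)/def2-SVP in the gas phase. With the low modes after Grimme, the same change gives a barrier of 14.6 kcal/mol in free energy (low modes after Grimme, 1 M) above the reactant at its lowest located minimum at ωB97M-V/def2-TZVP//B3LYP-D3(BJ)/def2-SVP in the gas phase.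

What does the method do while the structures stay fixed? With the saddle point and the minima on both sides kept as optimised at B3LYP-D3(BJ)/def2-SVP, the barrier in electronic energy above the reactant at its lowest located minimum in the gas phase comes to 13.8 kcal/mol at B3LYP-D3(BJ)/def2-SVP, 9.7 kcal/mol at M06-2X/6-311+G(d,p), 10.8 kcal/mol at ωB97X-D/def2-SVP, 12.2 kcal/mol at ωB97X-D/def2-TZVP and 11.4 kcal/mol at ωB97M-V/def2-TZVP. Each method can also be set beside the level of the geometry. First, in electronic energy in the gas phase, the change from B3LYP-D3(BJ)/def2-SVP to M06-2X/6-311+G(d,p)//B3LYP-D3(BJ)/def2-SVP lowers the barrier, counted from the reactant at its lowest located minimum, by 4.1 kcal/mol. Next, in electronic energy in the gas phase, the change from B3LYP-D3(BJ)/def2-SVP to ωB97X-D/def2-SVP//B3LYP-D3(BJ)/def2-SVP lowers the barrier, counted from the reactant at its lowest located minimum, by 3.0 kcal/mol. Finally, in electronic energy in the gas phase, the change from B3LYP-D3(BJ)/def2-SVP to ωB97X-D/def2-TZVP//B3LYP-D3(BJ)/def2-SVP lowers the barrier, counted from the reactant at its lowest located minimum, by 1.6 kcal/mol.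

Where does the step lead? The path ends with a reaction energy of 2.2 kcal/mol in electronic energy between the minima at the two ends of the path at ωB97M-V/def2-TZVP//B3LYP-D3(BJ)/def2-SVP in the gas phase. The geometry's own level gives a reaction energy of 2.7 kcal/mol in electronic energy between the minima at the two ends of the path at B3LYP-D3(BJ)/def2-SVP in the gas phase. The separated molecules show a reaction energy of 3.1 kcal/mol in electronic energy between the separate, relaxed molecules of the two sides at ωB97M-V/def2-TZVP//B3LYP-D3(BJ)/def2-SVP in the gas phase. The blind forecast of 3.5 kcal/mol for the reaction energy in electronic energy between the separate, relaxed molecules of the two sides at ωB97M-V/def2-TZVP//B3LYP-D3(BJ)/def2-SVP in the gas phase came out 0.4 kcal/mol too high, which counts as a hit.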